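Start with the drawn structure of `C[C:1](C)([CH3:4])[NH:6][CH:5]=[C:2]=[NH:9]`. C1 is the central carbon of a tert-butyl group: it carries three methyl groups, one of them C4, and the nitrogen N6. N6 bears a hydrogen and is joined to C5, a carbon with one hydrogen. C5 is double-bonded to C2, and C2 is double-bonded again to the terminal nitrogen N9, which has its own hydrogen. C2 carries no substituent besides these two neighbours.

In the product `[H]/[N:9]=[C:2]([CH3:4])\[CH:5]=[NH+:6]/[C-:1](C)C` the methyl carbon C4 sits on C2. So C1-C4 breaks and C4-C2 forms, a methyl group handed across the chain from one end to the other. C1 is left with two methyl groups and is drawn with a negative charge, next to N6, which is drawn with a positive charge and a double bond to C5. C5-C2 drops to a single bond in the drawing.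

A chemist planning around such a methyl transfer asks two things. How high is the barrier? And how does the number differ when the same structures are given to another level?

A word on conventions before any energy: the level is B3LYP-D3(BJ)/def2-SVP in the gas phase and the energies are given in electronic energy, unless something else is named; a barrier is counted from the minimum at the reactant end of the path.

The shifts come before the totals. Taking the other two levels in turn, going from B3LYP-D3(BJ)/def2-SVP to M06-2X/def2-TZVP//B3LYP-D3(BJ)/def2-SVP, in electronic energy in the gas phase, raises the barrier, counted from the minimum at the reactant end of the path, by 4.8 kcal/mol. For the remaining level, going from B3LYP-D3(BJ)/def2-SVP to ωB97M-V/def2-TZVP//B3LYP-D3(BJ)/def2-SVP, in electronic energy in the gas phase, raises the barrier, counted from the minimum at the reactant end of the path, by 4.7 kcal/mol.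

Now the barriers themselves, in that order of levels. For the migration of the methyl group, keeping the structures of the saddle point and of the minima on both sides as B3LYP-D3(BJ)/def2-SVP gave them, the barrier in electronic energy above the minimum at the reactant end of the path in the gas phase is 58.5 kcal/mol at B3LYP-D3(BJ)/def2-SVP, 63.3 kcal/mol at M06-2X/def2-TZVP and 63.1 kcal/mol at ωB97M-V/def2-TZVP.

What does the step cost or return between its two ends? The geometry's own level yields a reaction energy of 4.9 kcal/mol in electronic energy between the minima at the two ends of the path at B3LYP-D3(BJ)/def2-SVP in the gas phase. Next stands a reaction energy of 10.8 kcal/mol in electronic energy between the minima at the two ends of the path at M06-2X/def2-TZVP//B3LYP-D3(BJ)/def2-SVP in the gas phase. The list closes with a reaction energy of 12.6 kcal/mol in electronic energy between the minima at the two ends of the path at ωB97M-V/def2-TZVP//B3LYP-D3(BJ)/def2-SVP in the gas phase.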